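`C[Si:5](C)(C)[N:6]1C[C@@H](C(F)(F)F)[C:9]1=[O:2]`

A trimethylsilyl group sits on the ring nitrogen N6, and the neighbouring ring carbon C9 bears O2 as a carbonyl oxygen. On its other side C9 is bonded to a ring carbon that carries a trifluoromethyl group and one hydrogen, and a methylene group links that carbon back to N6. The ring, counted round, holds four atoms: three carbons and one nitrogen. Neither drawn structure bears a formal charge. Where does the silicon end up?

The reaction as drawn is `C[Si:5](C)(C)[N:6]1C[C@@H](C(F)(F)F)[C:9]1=[O:2]>>C[Si:5](C)(C)[O:2][C:9]1=[N:6]C[C@H]1C(F)(F)F`. On the product side Si5 stands on O2 and keeps its three methyl groups, and N6 has no silicon left on it. N6 and O2 are both bonded to C9, so the silicon passes between two atoms that share one neighbour. One bond forms, Si5-O2, and one breaks, Si5-N6.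

What happens at C9? In the reactant C9 has a double bond to O2 and a single bond to N6. On the product side N6-C9 rises to a double bond and C9-O2 drops to a single bond. O2 then has two neighbours, Si5 and C9, and N6 has two as well, C9 and the methylene carbon. The ring stays closed with the same four atoms, and the trifluoromethyl group stays on its carbon.

How high is the barrier to this shift?

Each number in a solvent rests on single points at the gas-phase geometries, in electronic energy at B3LYP-D3(BJ)/def2-SVP, and is set against the gas phase; the barrier is counted from the minimum at the reactant end of the path; up to 0.5 kcal/mol counts as about the same. The calculation finds a barrier of 39.4 kcal/mol in the gas phase.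

The conductor-like model raises the barrier by 2.1 kcal/mol in acetonitrile and raises it by 1.1 kcal/mol in toluene. SMD raises the barrier by 1.9 kcal/mol in acetonitrile and raises it by 1.2 kcal/mol in toluene. C9 stays bonded to both N6 and O2 in the two drawn structures. The conductor-like model and SMD lie within 0.5 kcal/mol of each other in the barrier, for each solvent.

Charges are IAO charges. The labelled atoms are Si5, the silicon of the trimethylsilyl group; N6, the ring nitrogen; C9, the ring carbon that bears the oxygen; and O2, that oxygen; at them Si5-O2 forms, Si5-N6 breaks, N6-C9 rises to a double bond and C9-O2 drops to a single bond. The labelled atoms bear about as much charge, whatever its sign, at the transition state as at the reactant end of the path. Of every 100 steps computed alike whose labelled atoms bear about as much charge, signs aside, at the transition state, acetonitrile in the conductor-like model lowers the barrier in 47, leaves it about the same in 35 and raises it in 18: this step is one of the 18 with the higher barrier; in SMD acetonitrile raises this step's barrier.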